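Let us write the step on the board and start with the bonds: `CC[C:2]#[N+:8][N-:6]C.C[C@H](C(F)(F)F)[CH:3]=[O:5]>>CC[C:2]1=[N:8][N:6](C)[C@@H:3]([C@H](C)C(F)(F)F)[O:5]1`. Two bonds have to be made, C2-O5 and N6-C3, and the drawing shows no bond that breaks outright. As drawn, O5-C3 drops to a single bond, and C2-N8 drops to a double bond.

Now we take the atoms one at a time. C2 carries the ethyl group and stands at one end of the chain C2, N8, N6, with a triple bond to N8 as drawn. N8 sits between C2 and N6, bears the formal plus charge and has no substituent of its own. N6, at the other end, bears the formal minus charge and a methyl group. In the other molecule, C3 is the aldehyde carbon: it holds one hydrogen, the double bond to O5, and a link to a carbon that bears a methyl group and the trifluoromethyl group. Each end of the chain meets one end of the carbonyl group: C2 takes O5, and N6 takes C3. The drawn product has a ring of five atoms, C2, N8, N6, C3 and O5, and it shows no formal charges. C3 is a stereocentre there, as drawn. The ethyl group, the two methyl groups and the trifluoromethyl group all stand outside the new ring.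

The step drawn here, read from left to right, is a 1,3-dipolar cycloaddition of a nitrile imine to a carbonyl group.

Two conventions go on the board now. Energies are given in electronic energy at B3LYP-D3(BJ)/def2-SVP in the gas phase and a barrier is counted from the complex of the two partners, unless something else is named. The bond orders are of Wiberg's kind, in the IAO basis and the charges are IAO charges.

We walk along the path with our eyes on C2-O5 and N6-C3: 2% into the stretch of the path in which the bonds change, the electronic energy at B3LYP-D3(BJ)/def2-SVP in the gas phase stands at 1.9 kcal/mol above the complex of the two partners; C2-O5 is 2.73 Å long (bond order 0.03), N6-C3 is 2.46 Å long (0.12).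

Where along this stretch does the transition state lie? The transition state is reached at 45% of the stretch of the path in which the bonds change.

And how high is it? The climb comes out as a 5.1 kcal/mol barrier in electronic energy above the complex of the two partners at B3LYP-D3(BJ)/def2-SVP in the gas phase. Beside it stands a 4.6 kcal/mol barrier in electronic energy above the complex of the two partners at ωB97M-V/def2-TZVP//B3LYP-D3(BJ)/def2-SVP in the gas phase.

How far have the two forming bonds come at that saddle point, in bond order? The two forming bonds have made 26% of their change in bond order at the transition state, on average: by that measure (under 40% early, over 60% late) it is early; where it lies on the way, in per cent of the stretch, is another measure.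

The path has a single stage.

We go on to the other side of the saddle point and look again at C2-O5 and N6-C3: 96% into the stretch of the path in which the bonds change, the electronic energy at B3LYP-D3(BJ)/def2-SVP in the gas phase stands at 34.9 kcal/mol below the complex of the two partners; C2-O5 is 1.52 Å long (bond order 0.90), N6-C3 is 1.54 Å long (0.93).

The path goes on beyond the point at 96% of that stretch: the energy there is still 10.8 kcal/mol above the minimum at the product end of the path. The calculation gives a reaction energy of -45.7 kcal/mol in electronic energy between the minima at the two ends of the path at B3LYP-D3(BJ)/def2-SVP in the gas phase.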